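Start with what sits around the carbon that reacts. Partner A is `O=[CH:9][O-:7]`, which bears O7 and C9, and partner B is `CO[CH2:8][Br:6]`, which bears Br6 and C8. C8 is a methylene carbon that carries a bromine, Br6, on one side and the oxygen of a methoxy group on the other. O7 is the negatively charged oxygen of the formate ion, and C9 next to it bears the carbonyl oxygen and one hydrogen. The whole change is `O=[CH:9][O-:7].CO[CH2:8][Br:6]>>CO[CH2:8][O:7][CH:9]=O.[Br-:6]`. One new bond, O7-C8, forms, and one old bond, C8-Br6, breaks, and bromide is set free.

What would a chemist make of this from the drawing alone? The forecaster reasoned that the methoxy oxygen next to C8 could push a lone pair toward the carbon as positive character develops there. It reasoned that this help should let the bond to bromine stretch further than it otherwise would. The forecaster judged bromide to be an excellent leaving group and formate to be a moderately strong, hard oxygen nucleophile. The incoming oxygen was therefore expected to stay at a long distance while the bromine was already leaving. For the climb, the forecaster argued that counting from the complex in a polar medium should keep the height down, and that the good leaving group and the neighbouring oxygen should help as well.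

Now the saddle point itself. The optimised structure has 2.45 Å for O7-C8 and 2.57 Å for C8-Br6 at the transition state. For scale, the bond to bromine begins with a C8-Br6 distance of 2.08 Å at the reactant end of the path, and the new bond ends with an O7-C8 distance of 1.45 Å at the product end of the path. On the approach of the formate oxygen: the blind forecast of 2.10 Å for O7-C8 at the transition state came out 0.35 Å too short. The forecast of 2.60 Å for C8-Br6 came out 0.03 Å too long, which counts as a hit. The three atoms make an angle O7-C8-Br6 of 157° at the transition state.

How far has each bond come? A word on the yardstick: the bond orders are of Wiberg's kind, in the IAO basis and the charges are IAO charges, at B3LYP-D3(BJ)/ma-def2-SVP (no p functions on hydrogen). By that yardstick O7-C8 has made 13% of its change in bond order at the transition state, while C8-Br6 has made 54% of its change in bond order. As for the sequence, along the path O7-C8 lags behind C8-Br6. Regarding which of the two bonds has moved on, the blind forecast that C8-Br6 would be further along than O7-C8 at the transition state holds: at the transition state, O7-C8 is less advanced than C8-Br6. In shape, the path runs in one stage, and this is an early transition state.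

Which partner pays for reaching this geometry? The convention comes in here: unless something else is named, an energy here is an electronic energy at ωB97M-V/def2-TZVP on geometries from B3LYP-D3(BJ)/ma-def2-SVP (no p functions on hydrogen) in a conductor-like polarizable continuum model of acetonitrile, and a barrier is counted from the complex of the two partners; the geometries were optimised in that medium too. Splitting the climb into parts, the 0.0 kcal/mol of electronic energy to distort partner A, the 7.7 kcal/mol of electronic energy to distort partner B and the electronic interaction energy of -5.0 kcal/mol between them add up to the barrier of 2.7 kcal/mol in electronic energy above the separated molecules at B3LYP-D3(BJ)/ma-def2-SVP (no p functions on hydrogen) in a conductor-like polarizable continuum model of acetonitrile.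

How high is the climb from the complex? The calculation finds a barrier of 5.6 kcal/mol in electronic energy above the complex of the two partners at ωB97M-V/def2-TZVP//B3LYP-D3(BJ)/ma-def2-SVP (no p functions on hydrogen) in a conductor-like polarizable continuum model of acetonitrile. With that height in hand, the blind forecast of 12.0 kcal/mol for the barrier in electronic energy above the complex of the two partners at ωB97M-V/def2-TZVP//B3LYP-D3(BJ)/ma-def2-SVP (no p functions on hydrogen) in a conductor-like polarizable continuum model of acetonitrile came out 6.4 kcal/mol too high. The step ends with a reaction energy of -23.0 kcal/mol in electronic energy between the minima at the two ends of the path at ωB97M-V/def2-TZVP//B3LYP-D3(BJ)/ma-def2-SVP (no p functions on hydrogen) in a conductor-like polarizable continuum model of acetonitrile.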